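The bonds to make and break can be read from the labelled reaction `COc1cccc(/[N:3]=[CH:6]/[N:5](C)[C:9](C)=O)c1>>COc1cccc([N:3](/[CH:6]=[N:5]/C)[C:9](C)=O)c1`: C9-N3 has to form and C9-N5 has to break. As drawn, from left to right, this step is a 1,3-shift of an acyl group between the two nitrogens of an amidine.

I read the left side the way I read any starting material on a page. A six-membered benzene ring carries a methoxy group and, meta to it, the nitrogen N3. N3 has two neighbours: the ring carbon and C6, with C6-N3 drawn as a double bond. C6 carries one hydrogen and a single bond to N5. N5 has three neighbours: C6, a methyl group and C9. C9 is the carbonyl carbon of an acetyl group, so it bears a doubly bonded oxygen and a methyl group of its own. The three atoms N3, C6 and N5 make a chain, and C9 is attached to one end of that chain. Reactant and product are isomers, and neither side carries a formal charge. The benzene ring and its methoxy group have no bond that changes, and the step makes no new ring and opens none.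

In the product, C9-N3 is the new bond, and the acetyl group stands on N3, which now bears the aryl ring, C6 and C9. C6-N3 drops to a single bond. N5-C6 rises to a double bond. C6 still bears its hydrogen, and N5 now bears C6 and its methyl group.

Geometries from B3LYP-D3(BJ)/def2-SVP; on them electronic energies in the gas phase, barriers from the reactant at its lowest located minimum. From B3LYP-D3(BJ)/def2-SVP to ωB97M-V/def2-TZVP this step's barrier goes from 39.1 kcal/mol to 40.7 kcal/mol: by +1.6 kcal/mol. Eight of ten of the 30 steps of its class computed alike show a move between +0.6 kcal/mol and +2.7 kcal/mol, with a median of +1.5 kcal/mol: this step lies inside that span. Add the class's median to a barrier at B3LYP-D3(BJ)/def2-SVP: in eight of ten or more of these steps the sum lay within 1.2 kcal/mol of the barrier at ωB97M-V/def2-TZVP; on a next step of the class allow for as much. Tried on this step: 40.6 kcal/mol expected, 40.7 kcal/mol found at ωB97M-V/def2-TZVP: off by 0.1 kcal/mol, inside the allowance.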